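The cyclobutyl member is drawn as `FC(F)[CH2:8][OH:5].C/[N:1]=[CH:4]/C1CCC1>>FC(F)[CH:8]=[O:5].C[NH:1][CH2:4]C1CCC1`, and the 3-cyanophenyl member as `FC(F)[CH2:8][OH:5].C/[N:1]=[CH:4]/c1cccc(C#N)c1>>FC(F)[CH:8]=[O:5].C[NH:1][CH2:4]c1cccc(C#N)c1`. Read from left to right, both reactions drawn here are of one class: each is an uncatalysed transfer of two hydrogens from an alcohol to an imine.

Both reactions start from the same alcohol, difluoroethanol, in which C8 carries the hydroxyl oxygen O5, the hydrogen H8, a second hydrogen and a difluoromethyl group, and O5 carries H5. Both imines have a methyl group on N1 and a double bond between N1 and C4. In each reaction two bonds form and two break: H8-C4 and H5-N1 form, while H8-C8 and O5-H5 break. H8 passes from C8 to C4, and H5 passes from O5 to N1. C8-O5 rises to a double bond, and C4-N1 drops to a single bond.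

The one group that differs between the members stands on C4, an atom that gains a bond in the reaction. In the cyclobutyl member this group is a saturated ring of four carbon atoms. In the 3-cyanophenyl member it is a benzene ring of six carbon atoms bearing a cyano group. The cyano group stands further off from C4, meta to the ring carbon bonded to it. The products of both members are difluoroacetaldehyde, an aldehyde that holds C8 and O5, and a secondary amine that carries the methyl group on N1 and the varied group on C4.

The energies at both levels rest on the geometries optimised at B3LYP-D3(BJ)/def2-SVP; gaps of 1.0 kcal/mol or less are left uncalled; the two barriers have the same kind of zero: the separated molecules; all barriers here are electronic energies in the gas phase. At B3LYP/def2-SVP, the cyclobutyl member has a barrier of 22.8 kcal/mol and the 3-cyanophenyl member one of 26.5 kcal/mol; the cyclobutyl member's is the lower by 3.7 kcal/mol. At B3LYP-D3(BJ)/def2-SVP the barrier is 16.2 kcal/mol for the cyclobutyl member and 19.2 kcal/mol for the 3-cyanophenyl member, a gap of 3.0 kcal/mol with the cyclobutyl member as the lower. Set against B3LYP/def2-SVP, B3LYP-D3(BJ)/def2-SVP moves the cyclobutyl member's barrier by -6.6 kcal/mol and the 3-cyanophenyl member's by -7.3 kcal/mol; the gap, the 3-cyanophenyl member's barrier less the cyclobutyl member's, goes from +3.7 kcal/mol to +3.0 kcal/mol: a move of 0.7 kcal/mol. Across 192 counted pairs of 189 reactions in this class, a gap moves by 0.3 kcal/mol in the median where a barrier moves by 6.5 kcal/mol (sizes alone), and by 0.9 kcal/mol or less in eight pairs of ten; 99 of the pairs have a gap that is called at B3LYP/def2-SVP: at B3LYP-D3(BJ)/def2-SVP the order is kept in 89 of these, turned round in none and too close to call in 10; this pair is one of those counted. For a further pair of this class, take the gap at B3LYP/def2-SVP as the estimate of the gap at B3LYP-D3(BJ)/def2-SVP, usually to within 0.9 kcal/mol; a barrier by itself moves by 6.5 kcal/mol in the median, at least twice as far as a gap (0.3 kcal/mol); none of these numbers says how accurate either level is. The gap of this pair moves by 0.7 kcal/mol, which lies within the 0.9 kcal/mol that covers eight cases of ten; the cyclobutyl member has the lower barrier at B3LYP/def2-SVP and at B3LYP-D3(BJ)/def2-SVP alike: the order holds.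

How often such an estimate holds was counted on some computed cases of the class; for further cases it may hold less often.

B3LYP-D3(BJ)/def2-SVP puts the barriers too low: on the same geometries ωB97M-V/def2-TZVP gives 26.9 kcal/mol for the cyclobutyl member and 30.4 kcal/mol for the 3-cyanophenyl member.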